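The azide `[N-:8]=[N+:7]=[N:6]c1ccc(Cl)cc1` carries a para-chlorophenyl ring on N6, while N8 is the bare terminal nitrogen. The alkene `[CH2:3]=[CH:9]OC(C)=O` carries an acetoxy group through oxygen on C9, and C3 is a plain methylene end. The reaction as drawn is `Clc1ccc([N:6]=[N+:7]=[N-:8])cc1.CC(=O)O[CH:9]=[CH2:3]>>CC(=O)O[C@@H:9]1[N:8]=[N:7][N:6](c2ccc(Cl)cc2)[CH2:3]1`. As drawn, from left to right, this step is a 1,3-dipolar cycloaddition of an azide to an alkene. The new bonds N6-C3 and N8-C9 form, and a five-membered ring closes from N6, N7, N8, C9 and C3. In the product, C3-C9 and N6-N7 are single bonds.

From these structures, the forecaster reasoned that the filled orbital of the alkene and the empty orbital of the azide would dominate. It expected the oxygen donor on C9 to lower the barrier a little. The forecaster reasoned that the less favourable regiochemistry of this path would raise the barrier back. Loss of the conjugation in the azide and pyramidalisation of the alkene carbons should also cost energy. The forecaster reasoned that exchanging the alkene pi bond and a weak nitrogen-nitrogen pi bond for two sigma bonds would make the step exothermic.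

For the energies that come next, unless something else is named, an energy here is an electronic energy at ωB97M-V/def2-TZVP on geometries from B3LYP-D3(BJ)/def2-SVP in the gas phase and a barrier is counted from the separated molecules. The calculation gives a barrier that comes to 21.4 kcal/mol above the separated molecules, in electronic energy at ωB97M-V/def2-TZVP//B3LYP-D3(BJ)/def2-SVP in the gas phase. The blind forecast of 21.0 kcal/mol for the barrier in electronic energy above the separated molecules at ωB97M-V/def2-TZVP//B3LYP-D3(BJ)/def2-SVP in the gas phase was 0.4 kcal/mol too low, which counts as a hit.

The two partners also form a complex, which offers a second starting point for the count. The same saddle point then has a barrier that comes to 23.9 kcal/mol above the complex of the two partners, in electronic energy at ωB97M-V/def2-TZVP//B3LYP-D3(BJ)/def2-SVP in the gas phase. Counted from the complex of the two partners the barrier in electronic energy at B3LYP-D3(BJ)/def2-SVP in the gas phase is 5.3 kcal/mol higher than counted from the separated molecules. One caution: in a basis of this size each partner borrows the other's basis functions once the two are close, which lowers the complex and the transition state by a few kcal/mol against the separated molecules (basis-set superposition).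

The level of theory is the next thing to vary. One set of structures, the saddle point and the minima on both sides as optimised at B3LYP-D3(BJ)/def2-SVP, gives a barrier in electronic energy above the separated molecules in the gas phase of 15.3 kcal/mol at B3LYP-D3(BJ)/def2-SVP, 19.6 kcal/mol at B3LYP-D3(BJ)/def2-TZVP, 19.8 kcal/mol at M06-2X/6-311+G(d,p), 24.3 kcal/mol at ωB97X-D/def2-TZVP and 21.4 kcal/mol at ωB97M-V/def2-TZVP. Read as shifts, with B3LYP-D3(BJ)/def2-SVP as the reference, B3LYP-D3(BJ)/def2-TZVP//B3LYP-D3(BJ)/def2-SVP gives a barrier, counted from the separated molecules, that is 4.3 kcal/mol higher, in electronic energy in the gas phase. Next, with B3LYP-D3(BJ)/def2-SVP as the reference, M06-2X/6-311+G(d,p)//B3LYP-D3(BJ)/def2-SVP gives a barrier, counted from the separated molecules, that is 4.5 kcal/mol higher, in electronic energy in the gas phase. Third, with B3LYP-D3(BJ)/def2-SVP as the reference, ωB97X-D/def2-TZVP//B3LYP-D3(BJ)/def2-SVP gives a barrier, counted from the separated molecules, that is 9.0 kcal/mol higher, in electronic energy in the gas phase.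

A surrounding continuum is the final variation on the same saddle point. Going from the gas phase to a conductor-like polarizable continuum model of toluene at B3LYP-D3(BJ)/def2-SVP, in electronic energy, moves the barrier, counted from the separated molecules, by 0.9 kcal/mol: the two values count as about the same, and going from the gas phase to the SMD (solvation model based on density) continuum model of toluene at B3LYP-D3(BJ)/def2-SVP, in electronic energy, moves the barrier, counted from the separated molecules, by 0.6 kcal/mol: the two values count as about the same. Going from the gas phase to a conductor-like polarizable continuum model of acetonitrile at B3LYP-D3(BJ)/def2-SVP, in electronic energy, raises the barrier, counted from the separated molecules, by 1.5 kcal/mol, and going from the gas phase to the SMD (solvation model based on density) continuum model of acetonitrile at B3LYP-D3(BJ)/def2-SVP, in electronic energy, moves the barrier, counted from the separated molecules, by 0.3 kcal/mol: the two values count as about the same.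

There remains the destination of the step, the triazoline ring of `CC(=O)O[C@H]1CN(c2ccc(Cl)cc2)N=N1`. For the energy of the whole step, the blind forecast of -27.0 kcal/mol for the reaction energy in electronic energy between the separate, relaxed molecules of the two sides at ωB97M-V/def2-TZVP//B3LYP-D3(BJ)/def2-SVP in the gas phase was 3.8 kcal/mol too high. The step has a reaction energy that comes to -30.8 kcal/mol between the separate, relaxed molecules of the two sides, in electronic energy at ωB97M-V/def2-TZVP//B3LYP-D3(BJ)/def2-SVP in the gas phase. Its path has a reaction energy that comes to -27.9 kcal/mol between the minima at the two ends of the path, in electronic energy at ωB97M-V/def2-TZVP//B3LYP-D3(BJ)/def2-SVP in the gas phase. That path also shows a reaction energy that comes to -22.0 kcal/mol between the minima at the two ends of the path, in electronic energy at B3LYP-D3(BJ)/def2-SVP in the gas phase.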